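In `CC(=O)/[CH:6]=[N+:1](\C)[CH2-:8].C1CC1[CH:2]=[CH2:4]>>CC(=O)[C@@H:6]1[N:1](C)[CH2:8][C@@H:2](C2CC2)[CH2:4]1`, two bonds have to be made, C6-C4 and C8-C2, and none has to be broken outright. As drawn, from left to right, this step is a 1,3-dipolar cycloaddition of an azomethine ylide to an alkene. The dipole is `CC(=O)/[CH:6]=[N+:1](\C)[CH2-:8]`. Its N1 carries the positive charge and a methyl group, and it is double-bonded to C6 and single-bonded to C8. C8 is a methylene end with the negative charge. C6 carries one hydrogen and an acetyl group. The alkene is `C1CC1[CH:2]=[CH2:4]`. C4 is its bare methylene end, and C2 carries one hydrogen and the three-membered cyclopropyl ring. C4-C2 drops to a single bond, and the carbon-nitrogen double bond at C6 becomes a single bond as well. The product `CC(=O)[C@H:6]1[CH2:4][C@H:2](C2CC2)[CH2:8][N:1]1C` has a new five-membered ring of N1, C8, C2, C4 and C6. In it N1 is a neutral amine nitrogen bearing the methyl group, C6 bears the acetyl group and one hydrogen, C2 bears the cyclopropyl ring and one hydrogen, and C4 and C8 are ring methylene groups. Electronic energies in the gas phase, barriers from the separated molecules; both levels on geometries from B3LYP-D3(BJ)/def2-SVP. At B3LYP-D3(BJ)/def2-SVP this step's barrier is 2.0 kcal/mol, at B3LYP-D3(BJ)/def2-TZVP 5.3 kcal/mol: a move by +3.3 kcal/mol. Over 170 steps of the class, computed alike, that change has a median of +3.6 kcal/mol; its middle eight tenths run from +2.7 kcal/mol to +4.7 kcal/mol: this step lies inside that span. Take what B3LYP-D3(BJ)/def2-SVP gives for the barrier of a next step computed alike, add the class's median, and the result estimates the B3LYP-D3(BJ)/def2-TZVP barrier within an allowance of 1.1 kcal/mol: the sum lay that near in eight of ten or more of the steps counted. With no median added, this step's two barriers, 2.0 kcal/mol and 5.3 kcal/mol, are 3.3 kcal/mol apart; adding the median gives 5.6 kcal/mol and leaves 0.3 kcal/mol: within the allowance. This step is not among the 170 steps counted.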